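`C1CC([CH2:6]/[CH:2]=[CH:7]\[CH:5]=[CH:8]/[CH:11]=[CH2:1])C1>>C1CC(/[CH:6]=[CH:2]/[CH:7]=[CH:5]\[CH:8]=[CH:11]/[CH3:1])C1`

`Clc1ccccc1[CH2:6]/[CH:2]=[CH:7]\[CH:5]=[CH:8]/[CH:11]=[CH2:1]>>Clc1ccccc1/[CH:6]=[CH:2]/[CH:7]=[CH:5]\[CH:8]=[CH:11]/[CH3:1]`

Taken from left to right as drawn, the one reaction is a [1,7]-sigmatropic hydrogen shift and so is the other.

The single change between the two structures is the group on C6: a cyclobutyl ring in the cyclobutyl member, a 2-chlorophenyl ring in the 2-chlorophenyl member, where the chlorine stands on the ring carbon adjacent to the one bonded to C6. On the left-hand side of each reaction stands an open chain of seven carbons, C6, C2, C7, C5, C8, C11 and C1, in that sequence. C6 is saturated and carries H6 beside the group; the double bonds lie at C2-C7, C5-C8 and C11-C1, and C1 is a terminal methylene. On the right-hand side the former H6 stands on C1, now a methyl end, and C6 is a doubly bonded carbon that carries the group and one hydrogen. For both members the H6-C1 bond forms and the H6-C6 bond breaks. Each of C6-C2, C7-C5 and C8-C11 rises to a double bond, and each of C2-C7, C5-C8 and C11-C1 drops to a single bond. The varied group sits directly on C6, an atom whose bonds change, on each side of each reaction; C1, which receives H6, lies at the other end of the chain.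

The four reaction energies are electronic energies, computed at B3LYP-D3(BJ)/def2-SVP; a reaction energy is, for both members, the difference between the reactant and the product, each at its lowest located minimum, left-hand side subtracted from right-hand side; which member has the lower, that is the more negative, reaction energy is said only for differences above 1.0 kcal/mol; structures are not part of the comparison: reactants and products are the gas-phase ones in both media.

The reaction energies in the gas phase are -3.4 kcal/mol (the cyclobutyl member) and -6.4 kcal/mol (the 2-chlorophenyl member), so that the 2-chlorophenyl member lies 3.0 kcal/mol lower.

In a conductor-like polarizable continuum model of acetonitrile the cyclobutyl member shows a reaction energy of -3.5 kcal/mol, the 2-chlorophenyl member one of -6.3 kcal/mol; the difference comes to 2.8 kcal/mol, and the lower value belongs to the 2-chlorophenyl member.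

Subtracting the cyclobutyl member's reaction energy from the 2-chlorophenyl member's gives the energy of a formal exchange: the 2-chlorophenyl member's reaction forwards, the cyclobutyl member's backwards.

The step from the gas phase to the conductor-like model of acetonitrile changes the reaction energy of the cyclobutyl member by -0.1 kcal/mol and that of the 2-chlorophenyl member by +0.1 kcal/mol; the difference between the two changes by 0.2 kcal/mol, from -3.0 kcal/mol to -2.8 kcal/mol.

In this class, where 140 pairs of 63 reactions are counted, a reaction energy shifts by 0.2 kcal/mol in the median, a difference by 0.2 kcal/mol (sizes only); eight in ten differences change by 0.6 kcal/mol at most; a lower member can be named in the gas phase in 90 pairs: in the conductor-like model of acetonitrile the same member is lower in 87, the other in none, and the call is too close in 3; that count includes this pair.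

If a further pair from the class is to be judged, the difference in the gas phase is kept as the estimate in the conductor-like model of acetonitrile, with 0.6 kcal/mol either way covering eight cases out of ten; the ranking is kept in 87 of 90 ranked pairs; single reaction energies are shifted no more than differences in this class: 0.2 kcal/mol against 0.2 kcal/mol in the median; what is measured is the change of medium, not the error of the continuum model.

In this pair the difference changes by 0.2 kcal/mol, within the rule's 0.6 kcal/mol; the 2-chlorophenyl member stays the lower member, in the gas phase and in the conductor-like model of acetonitrile.

How often such an estimate holds was counted on some computed cases of the class; for further cases it may hold less often.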